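`N#CC[N:6]=[N+:9]=[N-:4].CCO[C:7]1=[CH:8]CCC1`

Five atoms make up the ring in which the bonds change at the transition state: N6, N9 and N4 of the azide, and C7 and C8 of the alkene, as drawn in `N#CC[N:6]=[N+:9]=[N-:4].CCO[C:7]1=[CH:8]CCC1>>CCO[C@@:7]12CCC[C@@H:8]1[N:6](CC#N)[N:9]=[N:4]2`. The step drawn here, read from left to right, is a 1,3-dipolar cycloaddition of an azide to an alkene. On the azide, N6 carries the cyanomethyl group and N4 is the open end of the nitrogen chain. On the alkene, C7 carries the ethoxy group and C8 carries a hydrogen, and both belong to a carbon ring. Two new bonds form, N6-C8 and N4-C7, and a new ring closes onto the old one. C8-C7 drops to a single bond. N6-N9 drops to a single bond as well. The drawn product has a double bond between N9 and N4, and the plus on N9 and the minus on N4 are gone. C7 ends up with four single bonds: to the oxygen of the ethoxy group, to N4, to C8 and to a ring methylene. The cyano group comes through unchanged in the drawing.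

That is what I can read from the structures; the two things left to follow are the distances between the joining atoms and the energy. By bond order is meant the Wiberg bond order in the IAO basis. Here the level is B3LYP-D3(BJ)/def2-SVP in the gas phase, energies are told in electronic energy and a barrier is measured from the complex of the two partners, save where something else is named.

Start with N6 and C8, and with N4 and C7. 1% into the stretch of the path in which the bonds change, the electronic energy at B3LYP-D3(BJ)/def2-SVP in the gas phase stands at 13.9 kcal/mol above the complex of the two partners; N6-C8 is 2.54 Å long (bond order 0.05), N4-C7 is 2.63 Å long (0.05).

Where does the transition state lie? 38% of the stretch of the path in which the bonds change lies before the transition state. And how far have the two forming bonds come by then? Early or late is judged here by the bond orders: on average the two forming bonds have come 31% of their way at the transition state (early under 40%, late over 60%), which makes it early; the place on the way, in per cent of the stretch, is a second measure.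

How high is that transition state? The climb there is a barrier of 21.5 kcal/mol in electronic energy above the complex of the two partners at B3LYP-D3(BJ)/def2-SVP in the gas phase. A second calculation gives a barrier of 26.0 kcal/mol in electronic energy above the complex of the two partners at ωB97M-V/def2-TZVP//B3LYP-D3(BJ)/def2-SVP in the gas phase.

Do N6-C8 and N4-C7 change together or one after the other? Along the path N6-C8 and N4-C7 change together. The path runs in one stage.

Turn once more to N6-C8 and N4-C7. 97% into the stretch of the path in which the bonds change, the electronic energy at B3LYP-D3(BJ)/def2-SVP in the gas phase stands at 14.9 kcal/mol below the complex of the two partners; N6-C8 is 1.58 Å long (bond order 0.91), N4-C7 is 1.61 Å long (0.87). At 97% of that stretch the path is not yet at its end: the energy there lies 9.4 kcal/mol above the minimum at the product end of the path. The step has a -24.3 kcal/mol reaction energy in electronic energy between the minima at the two ends of the path at B3LYP-D3(BJ)/def2-SVP in the gas phase.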